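The forecaster could see the two drawn molecules, the product and the list of bonds that change. No energy, length or bond order from the calculation was available to it. The whole reaction is `C/[N:9]=[NH+:1]\[CH-:2]O.C[CH2:3]C>>C[NH:9][NH:1][CH:2](O)[CH:3](C)C`, and partner A is `C/[N:9]=[NH+:1]\[CH-:2]O`, which bears N1, C2 and N9, and partner B is `C[CH2:3]C`, which bears C3 and H3.

What do the drawings alone require? C2-C3 forms and N9-H3 forms, while C3-H3 breaks. C2 bears a hydroxyl group and a formal negative charge, N1 bears the formal positive charge, and N9 bears a methyl group. C3 is the middle carbon of partner B and carries two methyl groups. The product is an open chain.

How high did the forecaster think the climb would be? The forecaster reasoned that the hydroxyl group on C2 would make that carbon a better nucleophile toward C3. It thought that the methyl group would leave N9 a reasonable acceptor for H3. The forecaster judged that these helps would be too weak, since partner B offers no double bond to polarise. It reasoned that a strong, unactivated bond from carbon to hydrogen would have to break, and that partner A would give up its delocalisation on the way. The barrier was therefore expected to be high.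

Where did it put the transition state? The forecaster argued that a high barrier with a moderately energy-releasing outcome should place the saddle point in the middle of the path. H3 was expected to be shared between C3 and N9, with its old bond stretched and its new one not yet at its final length.

Now to the optimised structure, beginning with the hydrogen that moves. At the saddle point the reacting atoms form a ring of five atoms. The bond that H3 leaves starts with C3-H3 at 1.10 Å at the reactant end of the path, and the saddle point shows C3-H3 at 1.41 Å at the transition state. On this stretched bond, the forecast of 1.38 Å for C3-H3 was 0.03 Å too short, which counts as a hit.

What of the bond that H3 makes? The same geometry has N9-H3 at 1.29 Å, on its way to N9-H3 at 1.02 Å at the product end of the path. The blind forecast of 1.30 Å for N9-H3 at the transition state was 0.01 Å too long, which counts as a hit.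

The carbon-carbon contact is the third distance to ask about. The calculation finds C2-C3 at 2.49 Å, against C2-C3 at 1.54 Å at the product end of the path. The motion across the saddle point belongs to a single imaginary frequency of 1489i cm-1. In that mode, of the stretching of the three forming and breaking bonds in the imaginary mode, C3-H3 makes up 52%, and of the stretching of the three forming and breaking bonds in the imaginary mode, N9-H3 makes up 48%.

How far have the bonds come, counted in bond order? A word on the measure: the bond orders are of Wiberg's kind, in the IAO basis and the charges are IAO charges, at B3LYP-D3(BJ)/def2-SVP. For the hydrogen's two bonds, C3-H3 has covered 52% of the way to its product bond order at the transition state, and N9-H3 has covered 51% of the way to its product bond order. For the contact between the carbons, C2-C3 has covered 29% of the way to its product bond order. Over all of them, on average the three forming and breaking bonds stand at 44% of their change in bond order. As to the place of the saddle point on the path, the blind forecast that the transition state would be central holds: the transition state is central.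

What does reaching this geometry cost each molecule? For the energies, the level is ωB97M-V/def2-TZVP//B3LYP-D3(BJ)/def2-SVP in the gas phase and the energies are given in electronic energy, unless something else is named; a barrier is counted from the separated molecules. Bending partner A into its shape at the saddle point takes an electronic distortion energy of partner A of 33.8 kcal/mol at B3LYP-D3(BJ)/def2-SVP in the gas phase. Partner B needs an electronic distortion energy of partner B of 30.2 kcal/mol at B3LYP-D3(BJ)/def2-SVP in the gas phase. Set against these stands an electronic interaction energy of -29.0 kcal/mol between the two distorted partners at the transition state at B3LYP-D3(BJ)/def2-SVP in the gas phase.

How high, then, is the barrier? The geometry level itself yields a barrier in electronic energy above the separated molecules at B3LYP-D3(BJ)/def2-SVP in the gas phase that comes to 34.9 kcal/mol. The refined energy on the same geometry is a barrier in electronic energy above the separated molecules at ωB97M-V/def2-TZVP//B3LYP-D3(BJ)/def2-SVP in the gas phase that comes to 37.4 kcal/mol. For this height, the blind forecast of 40.0 kcal/mol for the barrier in electronic energy above the separated molecules at ωB97M-V/def2-TZVP//B3LYP-D3(BJ)/def2-SVP in the gas phase was 2.6 kcal/mol too high.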